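`FC(F)(F)c1ccc([N:5]=[N+:7]=[N-:1])cc1.C/[CH:8]=[CH:2]/C`

Two new bonds have to be made, N5-C8 and N1-C2, and no bond has to be broken outright. The drawn structures show it in full: `FC(F)(F)c1ccc([N:5]=[N+:7]=[N-:1])cc1.C/[CH:8]=[CH:2]/C>>C[C@H:8]1[N:5](c2ccc(C(F)(F)F)cc2)[N:7]=[N:1][C@@H:2]1C`.

Who brings which atoms? In the calculation, partner A is `[N-:1]=[N+:7]=[N:5]c1ccc(C(F)(F)F)cc1`, which bears N1, N5 and N7, and partner B is `C/[CH:8]=[CH:2]/C`, which bears C2 and C8. N5 carries the aryl ring, which has a trifluoromethyl group opposite the nitrogen, while N1 is the free end of the chain of three nitrogens. C8 and C2 each carry one methyl group, on opposite sides of the double bond. Joining both ends of the nitrogen chain to both alkene carbons closes a ring, and C8-C2 and N5-N7 each drop to a single bond.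

How many atoms take part at the saddle point? N5, N7, N1, C2 and C8 form a ring of five there.

Do the changes happen in one go or in separate phases? According to the computed path, along the path the bonds change in one stage.

How long are the two new bonds at the top? In the optimised structure, N5-C8 at the transition state, 2.22 Å, is longer than N1-C2, 2.11 Å. At the other end stand an N5-C8 distance of 1.47 Å at the product end of the path and an N1-C2 distance of 1.49 Å.

How much bonding do these distances carry? A convention is needed here: bond orders are Wiberg bond orders in the IAO basis and charges are IAO charges, at B3LYP-D3(BJ)/def2-SVP. On that scale, the bond order of N5-C8 at the transition state, 0.28, is smaller than that of N1-C2, 0.37. The alkene bond shows a bond order of 1.52 for C8-C2 at the transition state.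

Where between reactants and product does this point lie? By the count of bond orders, the two forming bonds have made 34% of their change in bond order on average. In the calculation's classification, the transition state is early.

What does it cost to bring each molecule into this shape? Energies now enter, and unless something else is named, an energy here is a free energy (low modes after Grimme, 1 atm) at M06-2X/def2-TZVP on geometries from B3LYP-D3(BJ)/def2-SVP in the gas phase, and a barrier is counted from the complex of the two partners. For the bending alone, the electronic distortion energy of partner A at B3LYP-D3(BJ)/def2-SVP in the gas phase, 22.6 kcal/mol, is larger than that of partner B, 7.7 kcal/mol. The balance with the attraction between the bent molecules is this: the 22.6 kcal/mol of electronic energy to distort partner A, the 7.7 kcal/mol of electronic energy to distort partner B and the electronic interaction energy of -17.5 kcal/mol between them add up to the barrier of 12.8 kcal/mol in electronic energy above the separated molecules at B3LYP-D3(BJ)/def2-SVP in the gas phase.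

How high is the climb in free energy, and where does the step end? The saddle point comes with a barrier of 27.1 kcal/mol in free energy (low modes after Grimme, 1 atm) above the complex of the two partners at M06-2X/def2-TZVP//B3LYP-D3(BJ)/def2-SVP in the gas phase. For the closed ring, the computation arrives at a reaction energy in free energy (low modes after Grimme, 1 atm) between the minima at the two ends of the path at M06-2X/def2-TZVP//B3LYP-D3(BJ)/def2-SVP in the gas phase that comes to -20.5 kcal/mol.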